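Notes to self on adding dihydrogen across a three-atom dipole. What the forecaster could see: the two drawn structures, the list of bonds that change, the method and the medium. What it could not see: any number from the calculation. Everything in its argument had to come out of the drawings.

The drawings first. Partner A is `[H]/[N:8]=[NH+:2]/[CH2-:6]`, which bears N2, C6 and N8, and partner B is `[H][H]`, which bears Ha and Hb. The labelled reaction is `[H]/[N:8]=[NH+:2]/[CH2-:6].[H][H]>>[NH2:8][NH:2][CH3:6]`. In partner A the chain runs C6, N2, N8, with a formal negative charge on C6 and a formal positive charge on N2. Three bonds change as drawn. C6-Ha forms. N8-Hb forms. Hb-Ha breaks. The product is `[CH3:6][NH:2][NH2:8]`, which carries no formal charges. The reacting atoms C6, N2, N8, Hb and Ha close a ring of five atoms at the transition state.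

Now the forecast, retold briefly. The forecaster reasoned that dihydrogen would be a reluctant partner because its bond is strong and nonpolar. It also expected the cyclic arrangement to be geometrically awkward. Against that, the forecaster argued that the charged reactant should be high in energy and that turning it into a neutral product should release a good deal of energy. From these opposing points it guessed a barrier of middling height. On the position of the saddle point, the forecaster thought the energy release would pull it toward the reactants, while it expected the need to stretch and polarize Hb-Ha to hold it back. Its guess was therefore a central transition state. For the geometry, the forecaster expected Hb-Ha to be stretched past its resting length but still some way from broken. The forecaster mistakenly held that C6 would be the better nucleophile (in an azomethine imine like partner A, that is the end nitrogen, N8), so it expected C6-Ha to be moderately advanced.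

On to the calculation, geometry before energy. Dihydrogen starts with Hb-Ha measuring 0.77 Å at the reactant end of the path. The saddle point shows 1.72 Å for C6-Ha and 1.48 Å for N8-Hb and 0.96 Å for Hb-Ha at the transition state. For reference, the finished bonds have C6-Ha measuring 1.11 Å at the product end of the path and N8-Hb measuring 1.03 Å.

How far has each bond changed at that point? A convention is needed before answering: charges are IAO charges and bond orders are Wiberg bond orders in the IAO basis, at B3LYP-D3(BJ)/def2-SVP. The calculation gives a bond order of 0.35 for C6-Ha at the transition state, a bond order of 0.40 for N8-Hb and a bond order of 0.54 for Hb-Ha. As shares of the whole change, C6-Ha has made 36% of its change in bond order, and N8-Hb has made 42% of its change in bond order. For the breaking bond, Hb-Ha has made 44% of its change in bond order. Averaged, the three forming and breaking bonds have made 41% of their change in bond order on average. The calculation also gives a synchronicity of 0.94 at the transition state, and the path has a single stage. The two backbone bonds of partner A are touched as well, with a bond order of 1.35 for C6-N2 at the transition state and a bond order of 1.23 for N2-N8.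

Which way do the frontier orbitals point? Here the gap from the HOMO of partner A to the LUMO of partner B at B3LYP-D3(BJ)/def2-SVP, 7.1 eV, is smaller than the gap from the HOMO of partner B to the LUMO of partner A at B3LYP-D3(BJ)/def2-SVP, 11.3 eV.

Now the energy, with its convention: barriers are counted from the separated molecules; unless something else is named they are given in electronic energy, in the gas phase, at ωB97M-V/def2-TZVP//B3LYP-D3(BJ)/def2-SVP. The calculation gives a barrier of 17.1 kcal/mol in electronic energy above the separated molecules at ωB97M-V/def2-TZVP//B3LYP-D3(BJ)/def2-SVP in the gas phase. At the level of the geometry it gives a barrier of 14.3 kcal/mol in electronic energy above the separated molecules at B3LYP-D3(BJ)/def2-SVP in the gas phase. Splitting that second number into what it costs to deform each partner, the electronic distortion energy of partner B at B3LYP-D3(BJ)/def2-SVP in the gas phase, 10.9 kcal/mol, is smaller than that of partner A, 19.5 kcal/mol. Set against those costs is an electronic interaction energy of -16.2 kcal/mol between the two distorted partners at the transition state at B3LYP-D3(BJ)/def2-SVP in the gas phase.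

Verdicts, item by item. On the height of the climb: the blind forecast of 25.0 kcal/mol for the barrier in electronic energy above the separated molecules at ωB97M-V/def2-TZVP//B3LYP-D3(BJ)/def2-SVP in the gas phase came out 7.9 kcal/mol too high. On the forming bond to carbon: the blind forecast of 1.55 Å for C6-Ha at the transition state came out 0.17 Å too short. On the dihydrogen bond: the forecast of 1.00 Å for Hb-Ha came out 0.04 Å too long, which counts as a hit. On where the saddle point lies: the blind forecast that the transition state would be central holds: the saddle point is central.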